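Which bonds change between which labelled atoms in the step `COC(=O)[C:3]1=[C:9](c2cccc(Cl)c2)[CH2:8][O:7][C:6](=O)[CH2:4]1>>COC(=O)[C:3]([C:9](c1cccc(Cl)c1)=[CH2:8])=[CH2:4].O=[C:6]=[O:7]`, and what sits at the reacting atoms?

Of the six ring atoms of the reactant, C3 bears the methyl ester group and C9 the meta-chlorophenyl group, and these two carbons are joined by the one carbon-carbon double bond of the ring. Next to them stand two methylene groups: C4 on C3, and C8 on C9. C4 is bonded to the carbonyl carbon C6, which carries a doubly bonded oxygen outside the ring, and C8 is bonded to the ring oxygen O7, which closes the ring to C6. As drawn, from left to right, this step is a retro-hetero-Diels-Alder loss of carbon dioxide from a 3,6-dihydro-2-pyranone to a diene.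

Two bonds break: C4-C6, between a methylene carbon and the carbonyl carbon, and C8-O7, between the other methylene carbon and the ring oxygen. C6 leaves with O7 and its carbonyl oxygen, and these three atoms make up carbon dioxide, in which O7-C6 rises to a double bond. In the carbon chain left behind, C4-C3 rises to a double bond and C9-C8 rises to a double bond, while C3-C9 drops to a single bond. The organic product is an open chain of four carbons in the sequence C4, C3, C9, C8, with methylene ends at C4 and C8. Every new double bond lies between atoms already bonded in the reactant.

Each barrier stands above the reactant at its lowest located minimum; all barriers rest on electronic energies from B3LYP-D3(BJ)/def2-SVP; a solvent model enters by single points alone, on the geometries optimised in the gas phase. In a conductor-like polarizable continuum model of acetonitrile this step's barrier is 43.6 kcal/mol; in the SMD (solvation model based on density) continuum model of acetonitrile it is 43.9 kcal/mol, and the shift is +0.3 kcal/mol. Looking at all 493 counted steps of this class, the median of the shifts is +0.7 kcal/mol, and +0.3 kcal/mol to +1.1 kcal/mol is the span of eight in ten; this step, itself counted, lies at the lower edge of that span. For a further step that belongs to this class, the barrier in the conductor-like model of acetonitrile plus 0.7 kcal/mol serves as the estimate of the one in the SMD model of acetonitrile, the margin being 0.4 kcal/mol, the farthest that the span runs from its median; the margin is as wide as the shift scatters in the class and says nothing of a model's accuracy; the margin of this class is larger than half of its median shift (0.4 kcal/mol against 0.7 kcal/mol): in eight of ten counted steps the barrier shifts the same way, by +0.3 kcal/mol at one end and +1.1 kcal/mol at the other. With this step's own numbers the rule reads 43.6 kcal/mol plus 0.7 kcal/mol, or 44.3 kcal/mol; the barrier computed in the SMD model of acetonitrile is 43.9 kcal/mol; the two lie 0.4 kcal/mol apart, inside the margin; the barrier in the conductor-like model of acetonitrile, left as it is, lies 0.3 kcal/mol from the value computed in the SMD model of acetonitrile: nearer than the rule's estimate.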